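Of the two new carbon-carbon bonds here, which has come further by the transition state? I start from the drawing: `CO/[CH:9]=[CH:4]/[CH:2]=[CH:6]/C.O=C1OC[CH:3]=[CH:8]1>>CO[C@@H:9]1[CH:4]=[CH:2][C@H:6](C)[C@H:3]2COC(=O)[C@@H:8]12`. The step drawn here, read from left to right, is a Diels-Alder reaction. Partner A is `C/[CH:6]=[CH:2]/[CH:4]=[CH:9]/OC`, which bears C2, C4, C6 and C9, and partner B is `O=C1[CH:8]=[CH:3]CO1`, which bears C3 and C8.

Now I read the structures. Partner A is an open chain of four carbons in the order C9, C4, C2, C6, with a methoxy group on C9 and a methyl group on C6. Partner B is a five-membered ring with a carbonyl group and a ring oxygen. C8 sits next to the carbonyl carbon. C3 sits next to the ring methylene. Two bonds form: C6-C3 and C9-C8. A new ring of six carbons closes. C4-C9 and C6-C2 drop to single bonds, C3-C8 drops to a single bond, and C2-C4 rises to a double bond. I have three questions now. How far has each new bond come? Which partner gives electrons? How high is the climb, and where does the step end?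

I take the bonds. By bond order is meant the Wiberg bond order in the IAO basis, by charge the IAO charge, at B3LYP-D3(BJ)/def2-SVP. The optimised saddle point shows lengths of 2.05 Å for C6-C3 and 2.46 Å for C9-C8 at the transition state. The new bonds carry a C6-C3 bond order of 0.48 and a C9-C8 bond order of 0.24. C6-C3 stands at 49% of its change in bond order, and C9-C8 stands at 25% of its change in bond order. At the transition state, C6-C3 is further along than C9-C8. The reacting atoms form a ring of six atoms, in an exo arrangement. The saddle point is early, and the path runs in one stage.

Electrons next. Which way do they move? Partner A has given up 0.20 e of charge at the transition state, and partner B has taken up 0.20 e of charge at the transition state.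

Now the height. Here the level is ωB97M-V/def2-TZVP//B3LYP-D3(BJ)/def2-SVP in the gas phase, energies are told in electronic energy and a barrier is measured from the separated molecules, save where something else is named. The calculation gives a 19.3 kcal/mol barrier in electronic energy above the separated molecules at ωB97M-V/def2-TZVP//B3LYP-D3(BJ)/def2-SVP in the gas phase. Next I ask what bending each partner costs, and what their contact pays back. The 22.6 kcal/mol of electronic energy to distort partner A, the 14.5 kcal/mol of electronic energy to distort partner B and the electronic interaction energy of -25.8 kcal/mol between them add up to the barrier of 11.3 kcal/mol in electronic energy above the separated molecules at B3LYP-D3(BJ)/def2-SVP in the gas phase.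

Where does the step end? It closes with a reaction energy that comes to -38.0 kcal/mol in electronic energy between the separate, relaxed molecules of the two sides at ωB97M-V/def2-TZVP//B3LYP-D3(BJ)/def2-SVP in the gas phase.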